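`COc1ccc([N:9]2[CH2:1][C:3](C)(C)[C:7]2=O)cc1>>COc1ccc([N:9]=[C:7]=O)cc1.C[C:3](C)=[CH2:1]`

`C[C:3]1(C)[CH2:1][N:9](c2c(F)c(F)c(F)c(F)c2F)[C:7]1=O>>C[C:3](C)=[CH2:1].O=[C:7]=[N:9]c1c(F)c(F)c(F)c(F)c1F`

As drawn, from left to right, either reaction is a [2+2] cycloreversion of a beta-lactam to an alkene and an isocyanate.

The 4-methoxyphenyl member and the pentafluorophenyl member start from the same ring, with the same substitution on its carbons. It has four members: three carbons and one nitrogen. Going round it, N9 is bonded to the methylene carbon C1, C1 to the quaternary carbon C3, C3 to the carbonyl carbon C7, and C7 back to N9. C3 carries two methyl groups. In both reactions C3-C7 and C1-N9 break, which opens the ring into two molecules. As drawn, C3-C1 rises to a double bond, and N9-C7 rises to a double bond. The carbonyl oxygen stays on C7.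

The one change is the group on N9. In the 4-methoxyphenyl member it is a benzene ring with a methoxy group on the carbon opposite the point of attachment. In the pentafluorophenyl member it is a benzene ring with a fluorine on each of its five remaining carbons. Either group stands directly on a reacting atom: N9 loses its bond to C1.

One product is the same in both reactions: the alkene in which C3, with its two methyl groups, is double-bonded to the methylene carbon C1. The other product is an isocyanate that keeps the group on N9: 4-methoxyphenyl isocyanate from the 4-methoxyphenyl member, pentafluorophenyl isocyanate from the pentafluorophenyl member.

Electronic energy and the gas phase apply to every barrier here; at 1.0 kcal/mol or less a gap counts as too close to call; the zero of both barriers is the reactant at its lowest located minimum; no structure is optimised anew for either level: the geometries are those of B3LYP-D3(BJ)/def2-SVP.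

The 4-methoxyphenyl member comes to a barrier of 55.3 kcal/mol at B3LYP-D3(BJ)/def2-SVP, the pentafluorophenyl member to one of 52.5 kcal/mol: the two lie 2.8 kcal/mol apart, and the pentafluorophenyl member has the lower barrier.

At ωB97M-V/def2-TZVP, the 4-methoxyphenyl member has a barrier of 59.5 kcal/mol and the pentafluorophenyl member one of 54.7 kcal/mol: the pentafluorophenyl member has the lower barrier, by 4.8 kcal/mol.

With the change of level the 4-methoxyphenyl member's barrier moves by +4.2 kcal/mol and the pentafluorophenyl member's by +2.2 kcal/mol; the pentafluorophenyl member's barrier less the 4-methoxyphenyl member's makes a gap of -2.8 kcal/mol before the change and of -4.8 kcal/mol after, a move of 2.0 kcal/mol.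

Across 41 counted pairs of 32 reactions in this class, by size, the median move is 2.3 kcal/mol for a barrier and 0.4 kcal/mol for a gap, and eight gaps of ten move by 0.5 kcal/mol or less; 12 of the pairs have a gap that is called at B3LYP-D3(BJ)/def2-SVP: at ωB97M-V/def2-TZVP the order is kept in 7 of these, turned round in none and too close to call in 5; this pair is among those counted.

If a further pair of this class is in question, take the gap at B3LYP-D3(BJ)/def2-SVP as the estimate of the gap at ωB97M-V/def2-TZVP, usually to within 0.5 kcal/mol; the barriers themselves move at least twice as far: 2.3 kcal/mol in the median against 0.4 kcal/mol; none of these numbers says how accurate either level is.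

This pair's own move of the gap, 2.0 kcal/mol, lies beyond the 0.5 kcal/mol that covers eight cases of ten; the pair's order holds: the pentafluorophenyl member has the lower barrier at B3LYP-D3(BJ)/def2-SVP and at ωB97M-V/def2-TZVP.

How often such an estimate holds was counted on some computed cases of the class; for further cases it may hold less often.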